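Bonds first, in this step: `[Rh+2:1]<-1<-2<-3<-4([O:6]C(=[O:5])C(C)(C)C)(<-[cH]5[cH-]1[cH]4[cH]3[cH]25)<-[n:2]1c2c(ncc1-c1cnn([cH:4]1)C)nnn2Cc1ccc2OCCc2c1>>[Rh+2:1]<-1<-2<-3<-4<-5(<-[cH]6[cH]5[cH]2[cH]3[cH-]46)([c:4]2c(-c3[n:2]1c1c(nc3)nnn1Cc1cc3CCOc3cc1)cnn2C)<-[O:6]=C([OH:5])C(C)(C)C` By the drawing, Rh1-C4 and H4-O5 form, and C4-H4 breaks.

As drawn, the step is a metalation of an aromatic carbon by rhodium, with the proton passed to a bound carboxylate. At the start Rh1 carries cyclopentadienyl and pivalate. Both energies and geometries were taken from OrbMol v2 (a neural network potential). Rh1 also sits on N2 of the pyrazine ring, and the oxygen on the metal is O6, with O5 as its partner in the carboxylate. The pyrazine carries the pyrazole through a single bond, and C4 of that pyrazole stands next to the nitrogen with the methyl group. A triazole ring is fused to the pyrazine, and one of its nitrogens carries a methylene arm leading to a benzene ring, itself fused to an oxygen-containing five-membered ring. The drawing omits it, but at the start C4 is in contact with Rh1. The start is the form with one arm of the carboxylate free, and the cost of getting there from the chelate is left out. The system holds one positive charge in all, and the counterion was left out. In the end drawing, Rh1, N2, C4 and the two carbons between them make a five-membered ring, and pivalic acid sits on Rh1 through O6.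

The forecaster had a note on the starting form, the drawing and the kind of step, and no number. It took the lean of C4 against Rh1 to mean that opening a site and bringing the carbon-hydrogen bond to the metal were already paid for, leaving a short proton shift to the pendant O5 through a compact ring. It counted on a low barrier, reasoning that cationic rhodium with an unsubstituted ring, a weaker donor than a permethylated one, made the bond on the metal more acidic, that C4 beside the methylated nitrogen was a fairly acidic position, and that pivalate was a fairly strong internal base. It set some cost aside for twisting the link between the rings into the metallacycle, while the tert-butyl bulk lay away from the core. For the end it weighed a strong bond from Rh1 to C4, a chelating ring and neutral pivalic acid, perhaps with a hydrogen bond back to the heterocycle or the metal-bound carbon, against the lost attraction between metal and carboxylate, and settled on moderate exothermicity. At the transition state it pictured a metal-carbon bond almost formed and a stretched carbon-hydrogen bond, with the proton about midway to O5.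

Now the calculation. OrbMol v2 imitates ωB97M-V/def2-TZVPD; a small network trained at this level on similar steps corrected its electronic energies. The electronic energies include no zero-point energy, while a hydrogen moves in this step. Barriers count from the starting minimum, as gas-phase electronic energy. The step costs a barrier that comes to 3.8 kcal/mol. The barrier belongs to one starting conformer. The guess for the barrier, 9.0 kcal/mol, turned out 5.2 kcal/mol too high. The end lies 17.1 kcal/mol below the start. The guess for the end minus the start, -6.0 kcal/mol, came out 11.1 kcal/mol too high.

Then the geometry, atom by atom. Rh1-C4 runs from 2.54 Å at the start to 2.20 Å in the transition state and to 2.01 Å at the end. On Rh1-C4 at the saddle point the forecaster gave 2.18 Å, which is 0.02 Å too short. At the start C4-H4 is 1.08 Å, at the saddle point 1.26 Å. The guess for C4-H4 in the transition structure, 1.35 Å, came out 0.09 Å too long. At the transition state H4-O5 is 1.37 Å, at the end 0.98 Å. The angle C4-H4-O5 measures 175° in the transition structure. Rh1-O6 moves from 2.02 Å through 2.06 Å in the transition state to 2.12 Å. Rh1-N2 comes to 2.14 Å in the transition structure, against 2.11 Å at the start and 2.14 Å at the end. The angle O6-Rh1-C4 measures 96° at the saddle.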